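`C/[C:2](C1CC1)=[S+:7]\[O-:3].c1coc([C:8]#[CH:1])n1`

In the alkyne `[CH:1]#[C:8]c1ncco1`, C8 carries the oxazole ring and C1 carries its hydrogen. In each of the four sulfines, C2 carries a methyl group and the varied group, and C2 is double-bonded to S7, which bears O3. The cyclopropyl case, `C/[C:2](C1CC1)=[S+:7]\[O-:3].c1coc([C:8]#[CH:1])n1>>C[C@@:2]1(C2CC2)[S:7][O:3][CH:1]=[C:8]1c1ncco1`, stands for all four. The bonds C2-C8 and O3-C1 form, C2-S7 drops to a single bond, C1-C8 drops to a double bond, and C2, S7, O3, C1 and C8 make up a ring of five atoms at the transition state.

The variation therefore sits directly on a reacting atom. Three members attach their group to C2 through a methylene carbon: the ethyl member `CC/[C:2](C)=[S+:7]/[O-:3]`, the methoxymethyl member `COC/[C:2](C)=[S+:7]/[O-:3]` and the cyanomethyl member `C/[C:2](CC#N)=[S+:7]\[O-:3]`. That methylene bears a methyl, a methoxy and a cyano group in turn. In the cyclopropyl member `C/[C:2](=[S+:7]\[O-:3])C1CC1`, the atom attached to C2 is a carbon of a three-membered ring, bonded to two other ring carbons.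

The forecaster expected that the barrier would rise from the ethyl member through the methoxymethyl and cyanomethyl members to the cyclopropyl member. The forecaster reasoned that the ethyl group would neither stabilise the dipole by conjugation nor block the approach of C8. The forecaster reasoned that the methoxymethyl group would withdraw only slightly through its ether oxygen and would sit just above ethyl. The forecaster thought that the cyano group would pull electron density from C2 and would lower the energy of the dipole, which should reduce its readiness to form the bond to C8. The forecaster argued that branching at the atom attached to C2 would hinder the forming bond most in the cyclopropyl member. The bent bonds of that ring should also conjugate with the carbon-sulfur double bond and stabilise the reactant, and that stabilisation would be lost on the way to the transition state.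

Unless something else is named, an energy here is an electronic energy at ωB97M-V/def2-TZVP on geometries from B3LYP-D3(BJ)/def2-SVP in the gas phase, and a barrier is counted from the separated molecules. On the sequence of the four barriers, the blind forecast that the barriers would rise in the order the ethyl member, the methoxymethyl member, the cyanomethyl member and the cyclopropyl member stays open: the calculation does not settle it: in rising order of the barrier in electronic energy above the separated molecules at ωB97M-V/def2-TZVP//B3LYP-D3(BJ)/def2-SVP in the gas phase: the methoxymethyl member, 19.2 kcal/mol, and the cyclopropyl member, 19.5 kcal/mol, and the cyanomethyl member, 19.7 kcal/mol, and the ethyl member, 19.9 kcal/mol, about the same. The four values lie within a range of 0.7 kcal/mol between the lowest and the highest value of the barrier in electronic energy above the separated molecules at ωB97M-V/def2-TZVP//B3LYP-D3(BJ)/def2-SVP in the gas phase in the series. A second energy on the same geometries brings a range of 1.1 kcal/mol between the lowest and the highest value of the barrier in electronic energy above the separated molecules at B3LYP-D3(BJ)/def2-SVP in the gas phase in the series.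

The first quantity to set beside the barriers is the reaction energy. In rising order of the reaction energy in electronic energy between the separate, relaxed molecules of the two sides at ωB97M-V/def2-TZVP//B3LYP-D3(BJ)/def2-SVP in the gas phase: the cyanomethyl member, -57.6 kcal/mol, and the methoxymethyl member, -57.0 kcal/mol, about the same; the cyclopropyl member, -55.7 kcal/mol, and the ethyl member, -55.6 kcal/mol, about the same.

Attention now moves to the transition state itself. Charges are IAO charges and bond orders are Wiberg bond orders in the IAO basis, at B3LYP-D3(BJ)/def2-SVP. The transition state is early in all four members. The two forming bonds have made 30% of their change in bond order on average at the transition state of the ethyl member, and the two forming bonds have made 30% of their change in bond order on average at the transition state of the methoxymethyl member. The two forming bonds have made 30% of their change in bond order on average at the transition state of the cyanomethyl member, and the two forming bonds have made 31% of their change in bond order on average at the transition state of the cyclopropyl member.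

Now the charges, member by member, on the oxygen that takes up the new bond to carbon. The calculation places O3 with a charge of -0.66 e at the transition state of the cyanomethyl member and O3 with a charge of -0.65 e at the transition state of the methoxymethyl member. Beside these stand O3 with a charge of -0.66 e at the transition state of the ethyl member and O3 with a charge of -0.63 e at the transition state of the cyclopropyl member.

How evenly do the two forming bonds change? In rising order of the synchronicity at the transition state: the cyclopropyl member, 0.64; the methoxymethyl member, 0.79, and the ethyl member, 0.80, about the same; the cyanomethyl member, 0.88. O3-C1 is further along than C2-C8 at the transition state of the cyclopropyl member.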